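What happens between this azimine and this alkyne, atom by atom, and how high is the barrier of the step? Here is the reaction as drawn, and the groups at its reacting atoms can be read straight off it: `C/[N:6]=[N+:2](\C)[N-:3]C(=O)C(F)(F)F.FC(F)(F)[C:9]#[CH:5]>>C[N:6]1[N:2](C)[N:3](C(=O)C(F)(F)F)[C:9](C(F)(F)F)=[CH:5]1`. As drawn, from left to right, this step is a 1,3-dipolar cycloaddition of an azimine to an alkyne.

Take the azimine, a chain of three nitrogens: N6, N2 and N3. N6 carries a methyl group and is joined to N2 by a double bond. N2, the middle atom of the chain, carries another methyl group and the formal positive charge. N3, at the other end, carries the formal negative charge and bears a trifluoroacetyl group, whose carbonyl carbon is bonded directly to N3. The chain therefore has a methyl group on one end and an acyl group on the other.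

The alkyne has a triple bond between C5 and C9. C5 is the terminal carbon and bears one hydrogen; C9 bears a trifluoromethyl group.

Now the bonds. Two bonds form, each joining an end of the chain to an end of the alkyne. N6-C5 links the nitrogen bearing the methyl group to the carbon bearing the hydrogen. N3-C9 links the acylated nitrogen to the carbon bearing the trifluoromethyl group. In the same step N6-N2 drops to a single bond and C5-C9 drops to a double bond. N2-N3 is drawn as a single bond on both sides.

The product holds a new five-membered ring, uncharged as drawn, in which C5 now bears N6 and C9 now bears N3, with the trifluoroacetyl group on N3 next to the trifluoromethyl group on C9.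

Barriers from the separated molecules, in electronic energy, in the gas phase, on geometries optimised at B3LYP-D3(BJ)/def2-SVP. The barrier of this step: 13.8 kcal/mol at B3LYP/def2-SVP; 5.1 kcal/mol at B3LYP-D3(BJ)/def2-SVP; the move, -8.7 kcal/mol. That move has a median of -8.8 kcal/mol in its class (255 steps computed alike) and runs from -10.2 kcal/mol to -7.4 kcal/mol in eight of ten: this step lies inside that span. Add the class's median to a barrier at B3LYP/def2-SVP: in eight of ten or more of these steps the sum lay within 1.4 kcal/mol of the barrier at B3LYP-D3(BJ)/def2-SVP; on a next step of the class allow for as much. For this step too the sum came within the allowance: 5.0 kcal/mol, 0.1 kcal/mol from its barrier at B3LYP-D3(BJ)/def2-SVP.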